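Student: What changes between the two sides of `C[C:2]1(C)[O:6][CH:8]=[C:3]1c1cc(F)cc(F)c1>>C[C:2](C)=[C:3](c1cc(F)cc(F)c1)[CH:8]=[O:6]`, bond by bond?

Tutor: Let us start at the atoms that react, in the left-hand molecule, `C[C:2]1(C)[O:6][CH:8]=[C:3]1c1cc(F)cc(F)c1`. C2 carries two methyl groups and no hydrogen. C3 carries a phenyl ring with a fluorine at each meta position, and C8 carries one hydrogen. The step drawn here, read from left to right, is a four-electron ring opening of a 2H-oxete. The left-hand molecule holds a four-membered ring made of one oxygen and three carbons. Within it, O6 is bonded to C2 and to C8, and the drawn double bond joins C8 to C3. The molecule on the right, `C[C:2](C)=[C:3]([CH:8]=[O:6])c1cc(F)cc(F)c1`, is an open-chain aldehyde, with C8 as its carbonyl carbon and O6 as its carbonyl oxygen. Both sides are neutral, and the two are isomers. Read from left to right, O6-C2 breaks, and the four-membered ring is lost with it. O6-C8 rises to a double bond. C3-C2 rises to a double bond, which gives the aldehyde a carbon-carbon double bond at the carbon next to C8. C8-C3 drops to a single bond. No bond is new between atoms that stand apart on the left: each pair bonded on the right is already bonded there, and what differs at these pairs is the bond order as drawn.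

Throughout this class one molecule becomes another; everything here is at B3LYP-D3(BJ)/def2-SVP in the gas phase, the geometries and harmonic frequencies too; both reaction energies are differences between the reactant and the product, each at its lowest located minimum, product side less reactant side; free energies are for ideal gases at 298.15 K, each species at 1 atm. The electronic reaction energy of this step, -18.4 kcal/mol, becomes -20.1 kcal/mol in free energy: the correction amounts to -1.7 kcal/mol. -1.4 kcal/mol is the entropy term by itself: with the count of molecules unchanged, translation carries over and rotation nearly so; the remaining -0.3 kcal/mol of the correction comes from zero-point energy and thermal enthalpy. Leaving the class aside and counting all 14,077 computed steps in which one molecule becomes another, none larger than 26 non-hydrogen atoms, the correction has a median of 0.0 kcal/mol, and four in five lie between -1.7 kcal/mol and +2.8 kcal/mol; where no class is known, nothing is added to the electronic reaction energy; keep a margin of 2.8 kcal/mol. The 319 steps counted for this class have their median correction at -1.3 kcal/mol, and four in five of the corrections lie between -2.0 kcal/mol and -0.7 kcal/mol; the step told here stands inside that range. The class's rule gives a further step's reaction energy in free energy as its electronic reaction energy less 1.3 kcal/mol, give or take 0.7 kcal/mol, that range's farthest reach from its median; the margins told here describe the correction's spread, not the reaction energy's accuracy. Worked on this step, the rule by the count of molecules keeps -18.4 kcal/mol; computed: -20.1 kcal/mol; 1.7 kcal/mol apart, inside the count's margin of 2.8 kcal/mol. The class's rule on this step: -18.4 kcal/mol less 1.3 kcal/mol gives -19.7 kcal/mol, 0.4 kcal/mol from the computed -20.1 kcal/mol, inside the class's margin of 0.7 kcal/mol; of the two the class's rule lands nearer.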